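Which bonds have to be made here, and which broken? You read that off the drawing: `C=C/[CH:7]=[N+:8](/C)[CH2-:3].CCOC(=O)[C:5]#[CH:9]>>C=C[C@@H:7]1[N:8](C)[CH2:3][CH:9]=[C:5]1C(=O)OCC`. As drawn, from left to right, this step is a 1,3-dipolar cycloaddition of an azomethine ylide to an alkyne. Two new bonds are needed, C7-C5 and C3-C9. And what is broken? No pair of atoms comes apart as drawn: C7-N8 drops to a single bond, and C5-C9, a triple bond on the left, stands as a double bond on the right. What are the molecules? On the left you have the ylide, a chain of C7, N8 and C3 with a formal plus on N8 and a formal minus on C3. C7 carries a hydrogen and a vinyl group, N8 carries a methyl group, and C3 is a methylene end. Beside it stands the alkyne, ethyl propiolate: C9 is its terminal carbon with one hydrogen, and C5 carries the ethyl ester group. On the right you have one neutral molecule with a ring of five atoms: C7, N8, C3, C9 and C5. And C7? In the product it is a stereocentre, with hydrogen, the vinyl group, N8 and C5 around it. Reaction energies are differences between the separate, relaxed molecules of the two sides; the geometries come from B3LYP-D3(BJ)/def2-SVP and stay the same at both levels; the comparison is of electronic energies in the gas phase. For this step the calculation gives a reaction energy of -82.5 kcal/mol at M06-2X/def2-TZVP and of -88.6 kcal/mol at ωB97M-V/def2-TZVP; the shift is -6.1 kcal/mol. Among the 482 steps counted for this class, shifts run from -6.7 kcal/mol to -4.3 kcal/mol in eight cases of ten, with a median of -5.5 kcal/mol; among those counted, this step lies inside that span. As to a further step of the class, the reaction energy at ωB97M-V/def2-TZVP is estimated as the one at M06-2X/def2-TZVP less 5.5 kcal/mol; 1.2 kcal/mol is the margin, as far as that span reaches from the median; the margin tells how well the one level can stand in for the other in this class, not how accurate either is. For this step the rule yields -82.5 kcal/mol less 5.5 kcal/mol, that is -88.0 kcal/mol; the value computed at ωB97M-V/def2-TZVP is -88.6 kcal/mol, a gap of 0.6 kcal/mol, inside the margin.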